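Take nothing on trust; start where every bond is still as drawn. One partner is `CC[N+:5](=[CH2:9])[O-:8]`: a methylene carbon C9 doubly bonded to N5, which carries a positive formal charge, an ethyl group and the negatively charged O8. The other partner is `NC(=O)[CH:4]=[CH2:7]`: a terminal methylene C7 doubly bonded to C4, and C4 bears the primary amide group. The product is `CC[N:5]1[CH2:9][CH2:7][C@@H:4](C(N)=O)[O:8]1`, a saturated ring of five atoms.

What has to happen can be read off by setting these drawings side by side. C9-C7 forms. O8-C4 forms. C9-N5 drops to a single bond, and C7-C4 drops to a single bond as well. Both formal charges are gone in the product. At the transition state the reacting atoms form a ring of five atoms, and the arrangement is endo, with the amide carbonyl group s-cis to the reacting C7-C4 double bond.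

The drawings say nothing on what a sceptic wants to know. How does the bond making spread along the path? Where does the top lie? How high is it? Which of the two new bonds has come further there?

Two conventions have to be fixed, or no number means anything. For the bonds, bond orders are Wiberg bond orders in the IAO basis. For the energies, what follows is electronic energy at B3LYP-D3(BJ)/def2-SVP in the gas phase wherever nothing else is named, with each barrier counted from the complex of the two partners.

Now the reactant end, with an eye on the two gaps that must close, from C9 to C7 and from O8 to C4. 3% into the stretch of the path in which the bonds change, the electronic energy at B3LYP-D3(BJ)/def2-SVP in the gas phase stands at 2.9 kcal/mol above the complex of the two partners; C9-C7 is 2.64 Å long (bond order 0.09), O8-C4 is 2.55 Å long (0.07).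

Is there a pause anywhere between this point and the product? On that question, along the path the bonds change in one stage.

Next, the location of the top. In the calculation, the transition state comes at 44% of the stretch of the path in which the bonds change. Whether that counts as a place near the reactants or near the product is a matter of how the bonds stand, and judged by how far the bond changes have come, the transition state is early.

What do the two closing gaps look like at that place? 44% into the stretch of the path in which the bonds change, the electronic energy at B3LYP-D3(BJ)/def2-SVP in the gas phase stands at 10.7 kcal/mol above the complex of the two partners; C9-C7 is 2.06 Å long (bond order 0.47), O8-C4 is 2.23 Å long (0.29). For the comparison of the two new bonds there, C9-C7 is further along than O8-C4 at the transition state.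

How high is the top, then? The path's own geometry level yields a 10.7 kcal/mol barrier in electronic energy above the complex of the two partners at B3LYP-D3(BJ)/def2-SVP in the gas phase. One functional alone is thin evidence for a height. A second energy on the same geometries comes out as a 14.6 kcal/mol barrier in electronic energy above the complex of the two partners at ωB97M-V/def2-TZVP//B3LYP-D3(BJ)/def2-SVP in the gas phase.

A further check on the two bonds is where each passes its midpoint of change. For the carbon-carbon bond, C9-C7 is half changed at 46% of the stretch of the path in which the bonds change. For the carbon-oxygen bond, O8-C4 is half changed at 63% of that stretch.

What remains is the product end of the path. There the things to inspect are the same two distances, now within the ring, and the energy against the starting complex. 99% into the stretch of the path in which the bonds change, the electronic energy at B3LYP-D3(BJ)/def2-SVP in the gas phase stands at 16.4 kcal/mol below the complex of the two partners; C9-C7 is 1.56 Å long (bond order 0.97), O8-C4 is 1.57 Å long (0.86).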